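How does this ketene take up propyne, and how high is the climb?

Begin with the groups in the drawing: `COC(OC)[C:9](=[O:3])[CH:5]=[C:1]=[O:6].C[C:4]#[CH:7]>>COC(OC)[c:9]1[o:3][c:4](C)[cH:7][c:1](=[O:6])[cH:5]1`. In `COC(OC)[C:9](=[O:3])[CH:5]=[C:1]=[O:6]` the carbonyl oxygen O3 sits on C9, and C9 also carries the dimethoxymethyl group. Next to C9 stands C5 with its one hydrogen. C5 is bonded to C1, the central carbon of the ketene, and C1 carries O6. In `[CH:7]#[C:4]C` the methyl group sits on C4, and C7 at the other end of the triple bond carries a hydrogen. Two bonds form, O3-C4 and C1-C7. The ring of `COC(OC)c1cc(=O)cc(C)o1` has six atoms. The step drawn here, read from left to right, is a [4+2] cycloaddition of an alpha-oxoketene with an alkyne to a 4H-pyran-4-one.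

Now think ahead from these structures. The forecaster expected one stage because it reasoned that no intermediate would be required. The forecaster reasoned that C1 would be strongly electrophilic and that C7 would attack it. It reasoned that positive character would then gather on the methyl-bearing C4 and that O3 would close onto it. The forecaster concluded that C1-C7 would change before O3-C4. The forecaster argued that the alkyne should be a poor partner, since a linear unit would have to bend in the ring. It reasoned that the ketene should be a very reactive partner, and it judged the barrier from these two. The forecaster pictured C1-C7 largely made and O3-C4 still long at the transition state, and it concluded that the transition state would be central.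

Now to the calculation. Barriers are counted from the complex of the two partners; unless something else is named they are given in electronic energy, in the gas phase, at B3LYP-D3(BJ)/def2-SVP. The charges are IAO charges and the bond orders are of Wiberg's kind, in the IAO basis. Watch the pairs O3 with C4 and C1 with C7: at 4% of the stretch of the path in which the bonds change the electronic energy at B3LYP-D3(BJ)/def2-SVP in the gas phase is 12.7 kcal/mol above the complex of the two partners, with O3-C4 at 2.49 Å (bond order 0.03), C1-C7 at 2.42 Å (0.10).

Where does the transition state lie? The transition state lies at 31% of the stretch of the path in which the bonds change. The blind forecast that the transition state would be central does not hold: judged by how far the bond changes have come at the transition state, 24% on average (under 40% early, over 60% late), the transition state is early; the per cent of the stretch says where it lies on the way, which is another measure.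

How high is the climb? The calculation gives a 24.3 kcal/mol barrier in electronic energy above the complex of the two partners at ωB97M-V/def2-TZVP//B3LYP-D3(BJ)/def2-SVP in the gas phase. The path itself has an 18.8 kcal/mol barrier in electronic energy above the complex of the two partners at B3LYP-D3(BJ)/def2-SVP in the gas phase. The blind forecast of 22.0 kcal/mol for the barrier in electronic energy above the complex of the two partners at B3LYP-D3(BJ)/def2-SVP in the gas phase lies 3.2 kcal/mol over the calculated value.

And do C1-C7 and O3-C4 change together or one after the other? The blind forecast that C1-C7 would change before O3-C4 along the path holds: along the path C1-C7 changes before O3-C4. C1-C7 is half changed at 41% of the stretch of the path in which the bonds change, and O3-C4 is half changed at 62% of that stretch. As for the shape of the path, the blind forecast that the path would run in one stage holds: the path has a single stage.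

Return to O3-C4 and C1-C7 once again: at 51% of the stretch of the path in which the bonds change the electronic energy at B3LYP-D3(BJ)/def2-SVP in the gas phase is 11.8 kcal/mol above the complex of the two partners, with O3-C4 at 2.13 Å (bond order 0.37), C1-C7 at 1.76 Å (0.70).

The point at 51% of that stretch is not the path's end: its energy stands 68.5 kcal/mol above the minimum at the product end of the path. The step comes with a -56.7 kcal/mol reaction energy in electronic energy between the minima at the two ends of the path at B3LYP-D3(BJ)/def2-SVP in the gas phase.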